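`C[C:3]#[C:7]C.C[B:4](Br)[Br:6]`

I start with what is drawn. C3 and C7 each carry one methyl group, and a triple bond joins them. B4 carries a methyl group and two bromines, and one of those bromines is Br6. I write the step down: `C[C:3]#[C:7]C.C[B:4](Br)[Br:6]>>C/[C:3](=[C:7](\C)[Br:6])[B:4](C)Br`. The step drawn here, read from left to right, is a haloboration of an alkyne, boron and the halogen adding to one side over four centres. I list the changes. C3-B4 forms, C7-Br6 forms, B4-Br6 breaks, and C3-C7 drops to a double bond.

What would one expect from these structures alone? The forecaster reasoned that the methyl group on B4 would donate into the empty boron orbital and raise the barrier somewhat. The two bromines should still keep boron strongly electron-poor. The bromine moving to C7 should be a good bridging atom. The forecaster judged that the new carbon-boron and carbon-bromine bonds would outweigh the lost alkyne pi bond and boron-bromine bond. It expected conjugation between boron and the new double bond to add stabilization. It concluded that the step would run clearly downhill.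

Now I need an energy. What follows is electronic energy at ωB97M-V/def2-TZVP on geometries from B3LYP-D3(BJ)/def2-SVP in the gas phase wherever nothing else is named, with each barrier counted from the separated molecules. I begin with the bare saddle point, and the calculation gives a barrier of 8.2 kcal/mol in electronic energy above the separated molecules at ωB97M-V/def2-TZVP//B3LYP-D3(BJ)/def2-SVP in the gas phase. The blind forecast of 19.0 kcal/mol for the barrier in electronic energy above the separated molecules at ωB97M-V/def2-TZVP//B3LYP-D3(BJ)/def2-SVP in the gas phase was 10.8 kcal/mol too high.

Now I go through the kinds of energy. Zero-point energy comes in, and I have a barrier of 9.5 kcal/mol in electronic energy with zero-point energy above the separated molecules at ωB97M-V/def2-TZVP//B3LYP-D3(BJ)/def2-SVP in the gas phase. For enthalpy I write a barrier of 8.6 kcal/mol in enthalpy above the separated molecules at ωB97M-V/def2-TZVP//B3LYP-D3(BJ)/def2-SVP in the gas phase. Free energy is my next stop, with a barrier of 23.1 kcal/mol in free energy (harmonic, 1 atm) above the separated molecules at ωB97M-V/def2-TZVP//B3LYP-D3(BJ)/def2-SVP in the gas phase.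

The low modes are next. In the treatment after Grimme, each vibration's entropy lies between that of a harmonic oscillator and that of a free rotor, the softer the vibration the closer to the rotor, while zero-point energy and enthalpy stay harmonic. That treatment brings a barrier of 22.5 kcal/mol in free energy (low modes after Grimme, 1 atm) above the separated molecules at ωB97M-V/def2-TZVP//B3LYP-D3(BJ)/def2-SVP in the gas phase.

Then I change the standard state. The harmonic treatment now has a barrier of 21.2 kcal/mol in free energy (harmonic, 1 M) above the separated molecules at ωB97M-V/def2-TZVP//B3LYP-D3(BJ)/def2-SVP in the gas phase. The Grimme treatment has a barrier of 20.6 kcal/mol in free energy (low modes after Grimme, 1 M) above the separated molecules at ωB97M-V/def2-TZVP//B3LYP-D3(BJ)/def2-SVP in the gas phase.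

Now the zero. So far I have counted from the separated molecules. I move the count and get a barrier of 13.3 kcal/mol in electronic energy above the complex of the two partners at ωB97M-V/def2-TZVP//B3LYP-D3(BJ)/def2-SVP in the gas phase. In free energy I get a barrier of 17.5 kcal/mol in free energy (harmonic, 1 M) above the complex of the two partners at ωB97M-V/def2-TZVP//B3LYP-D3(BJ)/def2-SVP in the gas phase.

Where does the step lead? The path has a -9.5 kcal/mol reaction energy in electronic energy between the minima at the two ends of the path at ωB97M-V/def2-TZVP//B3LYP-D3(BJ)/def2-SVP in the gas phase. The geometry method has a -10.6 kcal/mol reaction energy in electronic energy between the minima at the two ends of the path at B3LYP-D3(BJ)/def2-SVP in the gas phase. The relaxed molecules have a -14.5 kcal/mol reaction energy in electronic energy between the separate, relaxed molecules of the two sides at ωB97M-V/def2-TZVP//B3LYP-D3(BJ)/def2-SVP in the gas phase. The blind forecast of -24.0 kcal/mol for the reaction energy in electronic energy between the separate, relaxed molecules of the two sides at ωB97M-V/def2-TZVP//B3LYP-D3(BJ)/def2-SVP in the gas phase was 9.5 kcal/mol too low.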